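The step is drawn as `CN1[CH2:1][C:9](c2ccc([N+](=O)[O-])cc2)=[C:8](C)[CH2:5]1>>Cn1[cH:1][c:9](-c2ccc([N+](=O)[O-])cc2)[c:8](C)[cH:5]1.[H][H]`. The reacting carbons C1 and C5 are both bonded to the ring nitrogen, which carries a methyl group. Next to them stand C9, which bears the para-nitrophenyl group, and C8, which bears a methyl group, and the drawing joins these two carbons by a double bond. H1-C1 and C5-H5 break, and H1-H5 forms. The step drawn here, read from left to right, is a loss of dihydrogen from a five-membered ring (a 1,4-elimination across the ring).

The forecaster pictured one cyclic transition state in which both bonds to hydrogen would break as the new bond formed. It reasoned that the lone pair of the ring nitrogen should weaken the adjacent carbon-hydrogen bonds. The nitrophenyl group was thought to change little, since it should be conjugated on both sides. The forecaster argued that breaking two strong carbon-hydrogen bonds should still demand considerable distortion to bring the two hydrogens together. For the reaction energy, the forecaster reasoned that two carbon-hydrogen bonds would be traded for one hydrogen-hydrogen bond. It expected forming the aromatic ring to supply a limited gain, and it expected the step to run downhill.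

Energies are given in electronic energy at ωB97M-V/def2-TZVP//B3LYP-D3(BJ)/def2-SVP in the gas phase, unless something else is named, and a barrier is counted from the reactant at its lowest located minimum. The saddle point of the step stands at a barrier of 47.9 kcal/mol in electronic energy above the reactant at its lowest located minimum at ωB97M-V/def2-TZVP//B3LYP-D3(BJ)/def2-SVP in the gas phase. The blind forecast of 40.0 kcal/mol for the barrier in electronic energy above the reactant at its lowest located minimum at ωB97M-V/def2-TZVP//B3LYP-D3(BJ)/def2-SVP in the gas phase lies 7.9 kcal/mol under the calculated value.

Vibration enters next, with a barrier of 43.2 kcal/mol in electronic energy with zero-point energy above the reactant at its lowest located minimum at ωB97M-V/def2-TZVP//B3LYP-D3(BJ)/def2-SVP in the gas phase. The thermal step to enthalpy brings a barrier of 42.9 kcal/mol in enthalpy above the reactant at its lowest located minimum at ωB97M-V/def2-TZVP//B3LYP-D3(BJ)/def2-SVP in the gas phase. The free energy of activation is the difference in Gibbs energy between the saddle point and the reactant, the quantity that enters the rate of the step. The harmonic treatment brings a barrier of 43.7 kcal/mol in free energy (harmonic, 1 atm) above the reactant at its lowest located minimum at ωB97M-V/def2-TZVP//B3LYP-D3(BJ)/def2-SVP in the gas phase. The low modes come next, with a barrier of 43.6 kcal/mol in free energy (low modes after Grimme, 1 atm) above the reactant at its lowest located minimum at ωB97M-V/def2-TZVP//B3LYP-D3(BJ)/def2-SVP in the gas phase. Last comes the standard state, with a barrier of 43.7 kcal/mol in free energy (harmonic, 1 M) above the reactant at its lowest located minimum at ωB97M-V/def2-TZVP//B3LYP-D3(BJ)/def2-SVP in the gas phase and a barrier of 43.6 kcal/mol in free energy (low modes after Grimme, 1 M) above the reactant at its lowest located minimum at ωB97M-V/def2-TZVP//B3LYP-D3(BJ)/def2-SVP in the gas phase.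

The count of a barrier also depends on where it starts. The minimum at the reactant end of the path is a starting point of its own. That zero carries a barrier of 47.9 kcal/mol in electronic energy above the minimum at the reactant end of the path at ωB97M-V/def2-TZVP//B3LYP-D3(BJ)/def2-SVP in the gas phase.

Where does the step lead? The path ends with a reaction energy in electronic energy between the minima at the two ends of the path at B3LYP-D3(BJ)/def2-SVP in the gas phase that comes to 3.6 kcal/mol. The two ends show a reaction energy in electronic energy between the minima at the two ends of the path at ωB97M-V/def2-TZVP//B3LYP-D3(BJ)/def2-SVP in the gas phase that comes to 5.7 kcal/mol. The step also has a reaction energy in electronic energy between the separate, relaxed molecules of the two sides at ωB97M-V/def2-TZVP//B3LYP-D3(BJ)/def2-SVP in the gas phase that comes to 7.2 kcal/mol. The blind forecast of -3.0 kcal/mol for the reaction energy in electronic energy between the separate, relaxed molecules of the two sides at ωB97M-V/def2-TZVP//B3LYP-D3(BJ)/def2-SVP in the gas phase lies 10.2 kcal/mol under the calculated value.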